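`CC(=O)c1ccc([C:6]#[N+:7][CH2-:2])cc1.[CH2:5]=[O:8]`

The exam question: five members of one addition to formaldehyde differ only in the group on C6; give their barriers and say which other quantities vary from member to member. When only that group changes, what else at the transition state changes with it?

Start with one member as drawn, `CC(=O)c1ccc([C:6]#[N+:7][CH2-:2])cc1.[CH2:5]=[O:8]>>CC(=O)c1ccc([C:6]2=[N:7][CH2:2][O:8][CH2:5]2)cc1`. In the reactant C6 bears the group that varies and is triple-bonded to N7, and N7 is joined to the methylene end C2, with a formal positive charge on N7 and a formal negative charge on C2. Formaldehyde brings C5 and O8. Two bonds form, C6-C5 and C2-O8, and C5-O8 drops to a single bond. The drawn product carries a five-membered ring with one nitrogen and one oxygen in it. In that ring C6 is double-bonded to N7 and still bears its group.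

All five members share these reacting atoms and these changes. The five reactants are the 4-acetylphenyl member `[CH2-:2][N+:7]#[C:6]c1ccc(C(C)=O)cc1`, the 4-cyanophenyl member `[CH2-:2][N+:7]#[C:6]c1ccc(C#N)cc1`, the 2-fluorophenyl member `[CH2-:2][N+:7]#[C:6]c1ccccc1F`, the pentafluorophenyl member `[CH2-:2][N+:7]#[C:6]c1c(F)c(F)c(F)c(F)c1F` and the 4-bromophenyl member `[CH2-:2][N+:7]#[C:6]c1ccc(Br)cc1`. Each difference sits on the phenyl ring attached to C6, outside the reacting atoms. By the place of the substituents, the drawings give three groups. The 4-acetylphenyl, 4-cyanophenyl and 4-bromophenyl members each carry one substituent on the ring carbon opposite the point of attachment. The 2-fluorophenyl member carries one fluorine on a ring carbon next to that point. The pentafluorophenyl member carries fluorine on all five remaining ring carbons, next to the point of attachment and opposite it.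

Three matters are open. Where do the five barriers lie? Does the reaction energy vary with them? How do the two new bonds stand at the transition state in each member?

The setting, unless another is named: electronic energy, ωB97M-V/def2-TZVP//B3LYP-D3(BJ)/def2-SVP, the gas phase, with a barrier measured from the separated molecules.

Where, then, does each member stand? In rising order of the barrier in electronic energy above the separated molecules at ωB97M-V/def2-TZVP//B3LYP-D3(BJ)/def2-SVP in the gas phase: the 2-fluorophenyl member, -3.3 kcal/mol, and the pentafluorophenyl member, -3.1 kcal/mol, and the 4-acetylphenyl member, -2.8 kcal/mol, and the 4-bromophenyl member, -2.7 kcal/mol, and the 4-cyanophenyl member, -2.4 kcal/mol, about the same. Those five values span a range of 0.9 kcal/mol between the lowest and the highest value of the barrier in electronic energy above the separated molecules at ωB97M-V/def2-TZVP//B3LYP-D3(BJ)/def2-SVP in the gas phase in the series.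

Now one other quantity at a time, and the reaction energy comes next. Does it vary from member to member along with the barrier? In rising order of the reaction energy in electronic energy between the separate, relaxed molecules of the two sides at ωB97M-V/def2-TZVP//B3LYP-D3(BJ)/def2-SVP in the gas phase: the 2-fluorophenyl member, -68.0 kcal/mol, and the 4-acetylphenyl member, -68.0 kcal/mol, and the 4-cyanophenyl member, -67.9 kcal/mol, and the 4-bromophenyl member, -67.6 kcal/mol, about the same; the pentafluorophenyl member, -65.0 kcal/mol.

Next comes the geometry of the saddle point. What distance separates C2 and O8 there? In rising order of the length of C2-O8 at the transition state: the pentafluorophenyl member, 2.41 Å; the 4-cyanophenyl member, 2.48 Å, and the 2-fluorophenyl member, 2.50 Å, and the 4-acetylphenyl member, 2.51 Å, and the 4-bromophenyl member, 2.51 Å, about the same.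

And the distance between C6 and C5? The optimised structures have C6-C5 measuring 2.16 Å at the transition state of the 4-acetylphenyl member, C6-C5 measuring 2.16 Å at the transition state of the 4-cyanophenyl member and C6-C5 measuring 2.13 Å at the transition state of the 2-fluorophenyl member. The two remaining members have C6-C5 measuring 2.13 Å at the transition state of the pentafluorophenyl member and C6-C5 measuring 2.15 Å at the transition state of the 4-bromophenyl member.

Distances are one measure, and bond orders are another. The bond orders are of Wiberg's kind, in the IAO basis, at B3LYP-D3(BJ)/def2-SVP. Where on the path does the saddle point lie? The transition state is early in all five members.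

How far have the two new bonds come at that point, member by member? On average the two forming bonds stand at 21% of their change in bond order at the transition state of the 4-acetylphenyl member, and on average the two forming bonds stand at 21% of their change in bond order at the transition state of the 4-cyanophenyl member. On average the two forming bonds stand at 21% of their change in bond order at the transition state of the 2-fluorophenyl member, and on average the two forming bonds stand at 23% of their change in bond order at the transition state of the pentafluorophenyl member. On average the two forming bonds stand at 20% of their change in bond order at the transition state of the 4-bromophenyl member.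

The last question concerns how evenly the two new bonds change. The calculation assigns a synchronicity of 0.61 at the transition state of the 4-acetylphenyl member, a synchronicity of 0.63 at the transition state of the 4-cyanophenyl member and a synchronicity of 0.60 at the transition state of the 2-fluorophenyl member. For the two remaining members it assigns a synchronicity of 0.65 at the transition state of the pentafluorophenyl member and a synchronicity of 0.61 at the transition state of the 4-bromophenyl member.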